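Bonds to make and break in `O=c1o[cH:1][cH:6][cH:2][cH:8]1.c1cc([CH:7]=[CH2:4])cs1>>O=C1O[C@@H:1]2[CH:6]=[CH:2][C@H:8]1[C@@H:7](c1ccsc1)[CH2:4]2`: C8-C7 and C1-C4 form, none breaks. The step drawn here, read from left to right, is a Diels-Alder reaction of a 2-pyrone with an alkene.

The left side holds two molecules. The pyrone `O=c1[cH:8][cH:2][cH:6][cH:1]o1` is a six-membered ring of five carbons and one oxygen, with a carbonyl group on the ring carbon next to that oxygen. Its reacting ends are C1, bonded to the ring oxygen, and C8, bonded to the carbonyl carbon; each carries one hydrogen, and C6 and C2 lie between them. The alkene `[CH2:4]=[CH:7]c1ccsc1` is a thiophene with a vinyl group on a ring carbon that has no bond to sulfur. C7 is the vinyl carbon bonded to the thiophene and carries one hydrogen; C4 is the methylene end.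

The right side holds one molecule, `O=C1O[C@@H:1]2[CH:6]=[CH:2][C@H:8]1[C@@H:7](c1ccsc1)[CH2:4]2`, a bicycle with C1 and C8 as bridgeheads. Three bridges link them: the ring oxygen with the carbonyl carbon, C6 with C2, and C4 with C7. C7-C4 drops to a single bond, C6-C1 and C8-C2 each drop to a single bond, and C2-C6 rises to a double bond. C1, C8 and C7 are drawn as stereocentres.

Both levels are run on one set of geometries, from B3LYP-D3(BJ)/def2-SVP; reaction energies are differences between the separate, relaxed molecules of the two sides; the energies are electronic, in the gas phase. From B3LYP-D3(BJ)/def2-SVP to B3LYP-D3(BJ)/def2-TZVP this step's reaction energy goes from -23.0 kcal/mol to -16.8 kcal/mol; that is a shift of +6.2 kcal/mol. Within the class, over 317 counted steps, the median shift is +7.0 kcal/mol and eight of ten fall between +6.2 kcal/mol and +8.4 kcal/mol; this step is among those counted and lies at the lower end of that span. With a further step of this class in hand, add 7.0 kcal/mol to the value at B3LYP-D3(BJ)/def2-SVP, and the result estimates that step's reaction energy at B3LYP-D3(BJ)/def2-TZVP, give or take 1.4 kcal/mol (how far that span reaches from its median); it is the shift's spread that the margin measures: how near either level comes to the true value is another matter. Applied to this step, the rule turns -23.0 kcal/mol into -16.0 kcal/mol (plus 7.0 kcal/mol), where B3LYP-D3(BJ)/def2-TZVP gives -16.8 kcal/mol, 0.8 kcal/mol away, inside the margin. On the same geometries the more reliable ωB97M-V/def2-TZVP gives this step a reaction energy of -28.7 kcal/mol.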